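Problem. A hydroxy ketene that carries a vinyl group rearranges to a conjugated ketone: `C=[CH:6][C@H:7](O)[C:8](O)=[C:5]=O>>C=[CH:6][C:5](=O)/[C:8](O)=[CH:7]/O`. How high is the barrier of this step, and where does its transition state stand between the two sides? On the convention: the level is B3LYP-D3/TZVP in the gas phase and the energies are given in electronic energy, unless something else is named; a barrier is counted from the reactant as the data set optimised it on its own. Bond orders and charges are ours, at B3LYP-D3(BJ)/def2-SVP on the geometries of the RGD1 data set; the energies are that set's own, at B3LYP-D3/TZVP; the set assigned the saddle point to this reaction with a trained classifier, and it reports no path followed from it at a DFT level. The data set lists this step in the opposite direction: the side told here as the reactant is the one that it lists as the product, and the barrier told here is counted from the data set's own energies of the saddle point and of that side.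

Solution. Which bonds change? In the reactant `C=[CH:6][C@H:7](O)[C:8](O)=[C:5]=O` the vinyl carbon C6 is bonded to C7, the carbon that bears a hydroxyl group and a hydrogen. C7 is bonded to C8, which bears the second hydroxyl group, and C8 is doubly bonded to the ketene carbon C5. In the product `C=[CH:6][C:5](=O)/[C:8](O)=[CH:7]/O` C6 is bonded to C5, which is now a ketone carbon. So C7-C6 breaks and C5-C6 forms. Between the same two drawings C8-C5 drops to a single bond and C8-C7 rises to a double bond.

What kind of transition state does that ask for? C7, C8 and C5 make up a chain of three carbons. In the reactant C6 is bonded to C7, and in the product C6 is bonded to C5. The reacting atoms C6, C7, C8 and C5 form a ring of four atoms at the saddle point.

What would one expect for the barrier from the structures alone? The forecaster reasoned that a shift of a carbon group through such a compact four-centred arrangement should be costly, with poor overlap for the migrating orbital. It thought that the ketene carbon would take up the vinyl carbon readily, and that the hydroxyl group on C7 would support C7 while it gives up C6. The forecaster concluded that these helpers should bring the cost down from that of a bare hydrocarbon.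

For this climb the calculation gives a 45.5 kcal/mol barrier in electronic energy at B3LYP-D3/TZVP in the gas phase (above the reactant as the data set optimised it on its own). On the barrier: the blind forecast of 36.0 kcal/mol for the barrier in electronic energy at B3LYP-D3/TZVP in the gas phase (above the reactant as the data set optimised it on its own) was 9.5 kcal/mol too low.

What does the step return? The calculation gives a -23.6 kcal/mol reaction energy in electronic energy at B3LYP-D3/TZVP in the gas phase (between the molecules of the two sides, each as the data set optimised it on its own). For the way back the calculation gives a reverse barrier of 69.1 kcal/mol in electronic energy at B3LYP-D3/TZVP in the gas phase (above the product as the data set optimised it on its own).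

How long are the two changing bonds at the saddle point? The forecaster expected both to be clearly stretched and of comparable length. It reasoned that the forming bond should be slightly the shorter of the two, because the ketene carbon would pull the vinyl carbon in.

In the calculated geometry, C5-C6 at the transition state, 1.72 Å, is shorter than C7-C6, 1.93 Å. On the breaking bond: the blind forecast of 2.15 Å for C7-C6 at the transition state was 0.22 Å too long. On the forming bond: the forecast of 2.05 Å for C5-C6 was 0.33 Å too long.

How far have the bonds changed there? A word on the measure: the bond orders are of Wiberg's kind, in the IAO basis and the charges are IAO charges, at B3LYP-D3(BJ)/def2-SVP on the data set's geometries. The saddle point shows a C7-C6 bond order of 0.50 at the transition state and a C5-C6 bond order of 0.64. On each bond's share: C7-C6 has made 51% of its change in bond order, and C5-C6 has made 65% of its change in bond order. The two bonds of the backbone show a C8-C5 bond order of 1.38 and a C8-C7 bond order of 1.10.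

Where does the charge sit in the four-membered ring? The calculation gives a charge of -0.20 e on C6, a charge of 0.30 e on C5 and a charge of 0.15 e on C7.

Where, then, does the transition state stand? On the average: the two forming and breaking bonds have made 58% of their change in bond order on average. On its position: the transition state is central.

Answer: a barrier of 45.5 kcal/mol in electronic energy at B3LYP-D3/TZVP in the gas phase (above the reactant as the data set optimised it on its own); a central transition state.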